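Which bonds have to be made, and which broken, in this reaction: `N#C[C:4](/[CH:7]=[CH:2]\[CH:1]=[CH2:6])=[CH2:3]>>N#C[C:4]1=[CH:7][CH:2]=[CH:1][CH2:6][CH2:3]1`? As drawn, from left to right, this step is a 6 pi electrocyclic ring closure.

Start with the reactant, `[CH2:6]=[CH:1]/[CH:2]=[CH:7]\[C:4](=[CH2:3])C#N`. What is it? It is an open chain of six carbon atoms, read from end to end as C3, C4, C7, C2, C1, C6, with three double bonds: one between C3 and C4, one between C7 and C2, and one between C1 and C6. Both ends of the chain are methylene groups. C3 bears two hydrogens and has C4 as its one carbon neighbour, and C6 bears two hydrogens and has C1 as its one carbon neighbour. C7, C2 and C1 each bear one hydrogen. C4 bears no hydrogen and carries the cyano group, the one substituent on the chain. Across the double bond between C7 and C2, C4 and C1 stand cis as drawn.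

What has to be made? One new bond, C6-C3, joins the two methylene ends. What has to be broken? Nothing breaks outright: the other five changes are changes of bond order. C4-C3 drops to a single bond. C2-C7 drops to a single bond, and C6-C1 drops to a single bond. C1-C2 rises to a double bond, and C7-C4 rises to a double bond. The carbon-nitrogen triple bond of the cyano group stands unchanged in both structures, and no atom enters or leaves.

And the product, `N#C[C:4]1=[CH:7][CH:2]=[CH:1][CH2:6][CH2:3]1`? What is new in it is a six-membered ring: C6-C3 closes it, C3 and C6 are now ring methylene groups bonded to each other, and C4 bears the cyano group on a ring double bond.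

In this class one molecule passes through the saddle point; level, geometries and harmonic frequencies: B3LYP-D3(BJ)/def2-SVP; an ideal gas, 298.15 K, 1 atm; barriers count from the reactant at its lowest located minimum. A Gibbs free energy of activation adds to the electronic barrier the changes in zero-point energy, thermal enthalpy and, times minus the temperature, entropy. A correction of +0.6 kcal/mol leads from 24.6 kcal/mol in electronic energy to 25.2 kcal/mol in free energy. One molecule keeps its translation and nearly all its rotation: the entropy term alone comes to +1.5 kcal/mol. In the 173 reactions counted for this class the median correction is +0.8 kcal/mol, four in five from 0.0 kcal/mol to +1.3 kcal/mol; here it lies inside that range. For a further reaction of the class: its electronic barrier plus 0.8 kcal/mol, margin 0.8 kcal/mol: enough in at least four of five counted reactions. This reaction's own sum, 25.4 kcal/mol, misses the computed 25.2 kcal/mol by 0.2 kcal/mol: inside the margin.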